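`Br[C:7]([CH:8]=[CH2:3])=[CH2:2].CO/[CH:6]=[CH:1]/C#N`

Start with the ring in which the bonds change: at the saddle point the six reacting atoms C1, C2, C7, C8, C3 and C6 form a ring, and the approach is exo. You can read the rest off the structures. The diene `Br[C:7]([CH:8]=[CH2:3])=[CH2:2]` carries bromine on C7, and its two methylene ends are C2 and C3. Its partner `CO/[CH:6]=[CH:1]/C#N` has the methoxy group on C6 and the cyano group on C1. What has to happen to reach `CO[C@@H:6]1[CH2:3][CH:8]=[C:7](Br)[CH2:2][C@H:1]1C#N`? Two new bonds form, C3-C6 and C2-C1. C3-C8 drops to a single bond, C7-C2 drops to a single bond, and C6-C1 drops to a single bond. C8-C7 rises to a double bond. In the product the methoxy-bearing carbon is joined to the methylene C3 and the cyano-bearing carbon to the methylene C2.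

Now the questions. How high is the barrier of this step? And how far does that number depend on the level you choose? Keep in mind how the work is arranged: the saddle point and the minima on both sides are optimised once, and every other level is a single point on those structures. You need one convention before any energy: barriers are counted from the separated molecules; unless something else is named they are given in electronic energy, in the gas phase, at B3LYP-D3(BJ)/def2-SVP.

At the geometry's own level, you get an 18.8 kcal/mol barrier in electronic energy above the separated molecules at B3LYP-D3(BJ)/def2-SVP in the gas phase. The energy change of the step is a reaction energy of -39.4 kcal/mol in electronic energy between the separate, relaxed molecules of the two sides at B3LYP-D3(BJ)/def2-SVP in the gas phase.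

Which level comes next? Keep the same functional name and change the basis set. One such single point gives an 18.1 kcal/mol barrier in electronic energy above the separated molecules at B3LYP-D3(BJ)/6-31G(d)//B3LYP-D3(BJ)/def2-SVP in the gas phase. As for the shift, set against B3LYP-D3(BJ)/def2-SVP, B3LYP-D3(BJ)/6-31G(d)//B3LYP-D3(BJ)/def2-SVP moves the barrier, counted from the separated molecules, by 0.6 kcal/mol, which counts as about the same, both in electronic energy in the gas phase. The other basis set yields a 22.5 kcal/mol barrier in electronic energy above the separated molecules at B3LYP-D3(BJ)/def2-TZVP//B3LYP-D3(BJ)/def2-SVP in the gas phase. Here, set against B3LYP-D3(BJ)/def2-SVP, B3LYP-D3(BJ)/def2-TZVP//B3LYP-D3(BJ)/def2-SVP raises the barrier, counted from the separated molecules, by 3.7 kcal/mol, both in electronic energy in the gas phase.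

Now go back to the first basis set and take another functional. That single point returns a 16.7 kcal/mol barrier in electronic energy above the separated molecules at PBE0-D3(BJ)/def2-SVP//B3LYP-D3(BJ)/def2-SVP in the gas phase. For this one, set against B3LYP-D3(BJ)/def2-SVP, PBE0-D3(BJ)/def2-SVP//B3LYP-D3(BJ)/def2-SVP lowers the barrier, counted from the separated molecules, by 2.0 kcal/mol, both in electronic energy in the gas phase.

Two levels remain, and you can take them by name. For one of them, set against B3LYP-D3(BJ)/def2-SVP, ωB97M-V/def2-TZVP//B3LYP-D3(BJ)/def2-SVP raises the barrier, counted from the separated molecules, by 6.4 kcal/mol, both in electronic energy in the gas phase. For the other, set against B3LYP-D3(BJ)/def2-SVP, ωB97X-D/def2-TZVP//B3LYP-D3(BJ)/def2-SVP raises the barrier, counted from the separated molecules, by 7.2 kcal/mol, both in electronic energy in the gas phase.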